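What has to happen in `C[Si](C)(C)C[C:2]1=[C:8](C)[C:4](=[O:1])[C:3](=[O:5])[O:6]1>>C[Si](C)(C)C[C:2]([C:8](C)=[C:4]=[O:1])=[O:6].[C-:3]#[O+:5]`, and how high is the barrier to it?

Start with the bonds. Two have to break, O6-C3 and C3-C4, and no new link between separate atoms has to form. Now see what those two cuts do to the ring. In `C[Si](C)(C)C[C:2]1=[C:8](C)[C:4](=[O:1])[C:3](=[O:5])[O:6]1` the five ring atoms run C2, C8, C4, C3, O6 and back to C2. C3 is the ring atom between O6 and C4, and it carries O5 as a carbonyl oxygen. Both of the cuts fall at C3, so C3 departs with O5 and nothing else, as carbon monoxide, `[C-:3]#[O+:5]`. C3-O5 rises to a triple bond.

What remains is an open chain, and each cut end has to be settled. O6 keeps C2 as its one neighbour, and O6-C2 rises to a double bond: the ring oxygen has become a ketone oxygen. C4 keeps C8 and O1, and C4-C8 rises to a double bond. C8 cannot hold two double bonds here, so C8-C2 drops to a single bond. The double bond drawn in the ring has moved one place along the chain. C4 now stands between two double bonds, one to C8 and one to O1, and that is the ketene unit of `CC(=C=O)C(=O)C[Si](C)(C)C`. One molecule goes in and two come out. What is left to ask is the height of the saddle point between them.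

No structure was relaxed in a solvent: each number there rests on single points at the gas-phase geometries and is set against the gas phase; energies are electronic, at B3LYP-D3(BJ)/def2-SVP, the barrier counted from the minimum at the reactant end of the path; 0.5 kcal/mol or less counts as about the same.

In the calculation the loss of carbon monoxide from the ring comes with a barrier of 32.4 kcal/mol in the gas phase.

One end of this path is the intact ring, and the other end is the open chain beside carbon monoxide.

In the conductor-like model acetonitrile raises the barrier by 4.0 kcal/mol and toluene raises it by 2.2 kcal/mol.

C2 carries the trimethylsilylmethyl group on both sides of the reaction, and C8 carries the methyl group.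

In SMD acetonitrile raises the barrier by 5.4 kcal/mol and toluene raises it by 3.4 kcal/mol.

For acetonitrile SMD leaves the barrier 1.4 kcal/mol above the conductor-like model's, the larger of the two gaps between the models.

The charges are IAO charges.

The labelled atoms are the ring atoms C2, C8, C4, C3 and O6 and the carbonyl oxygens O1 on C4 and O5 on C3, and the bonds that change at them are O6-C3 and C3-C4, which break, with O6-C2, C3-O5 and C4-C8, which rise in order, and C8-C2, which drops to a single bond.

At the transition state the labelled atoms bear about as much charge, signs aside, as at the reactant end of the path.

In every 100 steps computed alike whose labelled atoms bear about as much charge, signs aside, at the transition state, acetonitrile in the conductor-like model lowers the barrier in 48, raises it in 17 and leaves it about the same in 35: this step belongs to the 17 with the higher barrier; in SMD acetonitrile raises this step's barrier.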